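`C1C(N(C2CCCC2)CCN1C(=O)c1[c:1](n2c(c(Cl)sc2n1)C1CC1)[Cl:5])=O.C1C[NH:7]CC1`

What happens at C1 when the pyrrolidine meets this substrate, and what is the barrier?

Begin with the neighbours of C1 in the substrate. C1 carries Cl5. One of its ring neighbours is the nitrogen shared by the two fused rings, and the other is a ring carbon that bears an amide carbonyl group. Across the fused system, a second chlorine and a cyclopropyl group sit on the sulfur-containing ring. The pyrrolidine offers N7, a ring nitrogen that bears one hydrogen. The reaction as drawn is `C1C(N(C2CCCC2)CCN1C(=O)c1[c:1](n2c(c(Cl)sc2n1)C1CC1)[Cl:5])=O.C1C[NH:7]CC1>>c12n(c(C3CC3)c(Cl)s2)[c:1]([NH+:7]2CCCC2)c(C(N2CCN(C3CCCC3)C(C2)=O)=O)n1.[Cl-:5]`.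

In kind, the step is an attack by a neutral amine on a heteroaryl carbon that carries chlorine.

Two bonds change: C1-N7 forms and C1-Cl5 breaks. In the product, N7 bears a formal positive charge and keeps its hydrogen, and Cl5 stands apart as chloride.

From the structures one would expect C1 to be a poor electrophile. The forecaster reasoned that the bridgehead nitrogen would push electron density into the ring. It judged that the neighbouring amide carbonyl would give only moderate help. The forecaster thought that two neutral molecules would pay for developing separate charges. It argued that bringing two molecules together would cost free energy as well. The forecaster reasoned that an ion-pair product lying uphill would make the transition state fairly late. It expected C1-N7 to be largely formed but longer than a normal bond. It expected C1-Cl5 to be substantially stretched.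

Now the transition state itself. In the reactant, the computation gives a C1-Cl5 separation of 1.70 Å at the reactant end. The optimised saddle point has lengths of 1.82 Å for C1-N7 and 1.81 Å for C1-Cl5 in the transition structure. In the product, the computation gives C1-N7 at 1.44 Å at the product end.

The blind guess of 1.68 Å for C1-N7 at the saddle point proved 0.14 Å too short. On the bond to chlorine, the forecast of 2.30 Å for C1-Cl5 turned out 0.49 Å too long.

How far has each bond changed in that structure? In what comes next, Wiberg bond orders and charges come from GFN2-xTB. The saddle point shows a bond order of 0.49 for C1-N7 at the saddle and a bond order of 0.90 for C1-Cl5.

Which molecule gives electrons to the other? The pyrrolidine has given up charge at the saddle point, and the substrate has taken up charge at the transition state.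

That leaves the height of the climb. For the energies, the scale is gas-phase free energy (Grimme's treatment of low modes, 1 atm and 298 K), from the isolated molecules, unless said otherwise. The source of both energies and geometries is OrbMol v2, a neural network potential. The calculation puts the step at a barrier of 32.0 kcal/mol. The blind guess of 44.0 kcal/mol for the barrier lay 12.0 kcal/mol too high. The path began from a single starting conformer. The potential imitates ωB97M-V/def2-TZVPD. To agree with DFT on like steps, the energy of the saddle point was lowered by three tenths of a kcal/mol.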